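`Br[C:1]#[N+:4][O-:3].C[C@H](Br)[CH:9]=[O:7]`

Which of the bonds C1-O7, O3-C9, C1-N4 and O7-C9 are made, which lose bond order as drawn, and what barrier does the step have in `Br[C:1]#[N+:4][O-:3].C[C@H](Br)[CH:9]=[O:7]>>C[C@H](Br)[C@H:9]1[O:3][N:4]=[C:1](Br)[O:7]1`?

The step drawn here, read from left to right, is a 1,3-dipolar cycloaddition of a nitrile oxide to a carbonyl group.

Two bonds have to be made: C1-O7 and O3-C9. Two multiple bonds give up order as drawn: C1-N4 is a triple bond on the left and a double bond on the right, and O7-C9 drops to a single bond. Nothing breaks outright, and every atom that is joined on the left stays joined on the right.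

The nitrile oxide `[O-:3][N+:4]#[C:1]Br` is an unbranched chain of four atoms. C1 bears a bromine and is triply bonded to N4, which carries a formal positive charge, and N4 is bonded to O3, which carries a formal negative charge. C1 and O3 are the two ends of the three-atom unit, and these ends take up the new bonds.

The partner `C[C@H](Br)[CH:9]=[O:7]` is an aldehyde. Its carbonyl carbon C9 is doubly bonded to O7 and bears one hydrogen and a stereocentre, a carbon that carries a bromine, a methyl group and a hydrogen. This carbon stays outside the bond changes. O7 joins C1, and C9 joins O3.

New in the product `C[C@H](Br)[C@H:9]1[O:3][N:4]=[C:1](Br)[O:7]1` is a five-membered ring, running C9, O3, N4, C1, O7. C1 now bears its bromine, a double bond to N4 and a single bond to O7. C9 now bears both ring oxygens, its hydrogen and the side chain, and it is drawn as a stereocentre. The product carries no formal charges.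

Both barriers are electronic energies in the gas phase, counted from the separated molecules, on geometries from B3LYP-D3(BJ)/def2-SVP.

+1.5 kcal/mol: by so much this step's barrier moves from B3LYP-D3(BJ)/def2-SVP, 7.3 kcal/mol, to B3LYP-D3(BJ)/def2-TZVP, 8.8 kcal/mol.

Its class, 47 steps computed alike, has a median of +2.7 kcal/mol for that change, with eight of ten from +1.5 kcal/mol to +3.6 kcal/mol: this step lies at the lower edge of that span.

The barrier at B3LYP-D3(BJ)/def2-SVP with the class's median added came within 1.2 kcal/mol of the barrier at B3LYP-D3(BJ)/def2-TZVP in eight of ten or more of these steps: allow for as much on a next step of the class.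

This step's own sum, 10.0 kcal/mol, misses its barrier at B3LYP-D3(BJ)/def2-TZVP by 1.2 kcal/mol: within the allowance; taken as it is, the barrier at B3LYP-D3(BJ)/def2-SVP misses that at B3LYP-D3(BJ)/def2-TZVP by 1.5 kcal/mol; this step is one of the 47 steps counted.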